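`[CH2:4]=[N+:7]=[N-:8].c1ccc([C:2]#[CH:3])nc1>>c1ccc([C:2]2=[CH:3][N:8]=[N:7][CH2:4]2)nc1`

`[CH2:4]=[N+:7]=[N-:8].CC(C)[C:2]#[CH:3]>>CC(C)[C:2]1=[CH:3][N:8]=[N:7][CH2:4]1`

The two reactions drawn here belong to one class: read from left to right, each is a 1,3-dipolar cycloaddition of a diazo compound to an alkyne.

Same in both members: the diazo partner and the atoms that react. The diazo partner is a chain of three atoms: a methylene carbon, C4, double-bonded to N7, which is double-bonded to the terminal N8. N7 carries the formal plus charge and N8 the formal minus charge. The other partner is a terminal alkyne, with C2 triple-bonded to C3 and a hydrogen on C3. Two bonds form: C4-C2 and N8-C3. No bond is drawn as breaking outright; C4-N7 drops to a single bond, and C2-C3 drops to a double bond.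

The one changed group sits directly on C2, an atom of a new bond. In the 2-pyridyl member, C2 carries a six-membered ring of five carbons and one nitrogen, attached through the carbon next to that nitrogen. In the isopropyl member, C2 carries a three-carbon group, attached through its central carbon, which bears two methyl groups. Each product is a five-membered ring of C2, C3, N8, N7 and C4, with double bonds between C2 and C3 and between N7 and N8. C4 is the ring's methylene carbon, and the changed group stays on C2.

The two barriers have one kind of zero: the separated molecules; the barriers are told in electronic energy, all of them at B3LYP-D3(BJ)/def2-SVP; no lower barrier is named where the two lie within 1.0 kcal/mol; the energies in both media rest on the geometries optimised in the gas phase.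

In the gas phase, the 2-pyridyl member has a barrier of 9.1 kcal/mol and the isopropyl member one of 14.9 kcal/mol: the 2-pyridyl member has the lower one, by 5.8 kcal/mol.

In a conductor-like polarizable continuum model of toluene the calculation gives 10.9 kcal/mol for the 2-pyridyl member and 15.6 kcal/mol for the isopropyl member: the two lie 4.7 kcal/mol apart, and the 2-pyridyl member has the lower barrier.

Set against the gas phase, the conductor-like model of toluene moves the 2-pyridyl member's barrier by +1.8 kcal/mol and the isopropyl member's by +0.7 kcal/mol; taken as the isopropyl member's barrier less the 2-pyridyl member's, the gap is +5.8 kcal/mol in the gas phase and +4.7 kcal/mol in the conductor-like model of toluene, a move of 1.1 kcal/mol.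

Taking the counted pairs of the class together, 326 pairs of 312 reactions, the same change of medium moves a barrier by 0.9 kcal/mol in the median and a pair's gap by 0.3 kcal/mol, sizes without sign; eight of ten gaps move by 0.7 kcal/mol or less; of the 225 pairs whose gap is called in the gas phase, the order is kept in the conductor-like model of toluene by 211, turned round by none and too close to call for 14; this pair is one of those counted.

When a further pair of the class is taken up, carry the gap over from the gas phase to the conductor-like model of toluene unchanged and allow 0.7 kcal/mol, which covers eight cases of ten; a barrier by itself moves by 0.9 kcal/mol in the median, at least twice as far as a gap (0.3 kcal/mol); these numbers are on the change of medium alone, not on how true the continuum model is.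

This pair's own move of the gap, 1.1 kcal/mol, lies beyond the 0.7 kcal/mol of eight in ten; the pair's order holds: the 2-pyridyl member has the lower barrier in the gas phase and in the conductor-like model of toluene.

How often such an estimate holds was counted on some computed cases of the class; for further cases it may hold less often.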